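Start with what sits on the reacting carbons. In `CO[c:8]1[cH:4][cH:7][cH:3]o1` the ring carbon C8 stands next to the ring oxygen and carries a methoxy group, while C3, on the other side of that oxygen, carries a hydrogen. The alkene `C/[CH:2]=[CH:9]/C#N` has a methyl group on C2 and a cyano group on C9. The reaction joins C8 to C2 and C3 to C9: `CO[c:8]1o[cH:3][cH:7][cH:4]1.C/[CH:2]=[CH:9]/C#N>>CO[C@:8]12O[C@H:3]([CH:7]=[CH:4]1)[C@@H:9](C#N)[C@@H:2]2C`. Two bonds form, C8-C2 and C3-C9, and the reacting atoms make a ring of six atoms at the transition state. In the same step C2-C9, C8-C4 and C7-C3 each drop to a single bond, and C4-C7 rises to a double bond. In the product `CO[C@@:8]12[CH:4]=[CH:7][C@@H:3](O1)[C@@H:9](C#N)[C@@H:2]2C` the ring oxygen bridges C8 and C3.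

Across the series one thing changes: the group on C8. The alkene stays as it is, and the other three furans are `Br[c:8]1[cH:4][cH:7][cH:3]o1`, `Cl[c:8]1[cH:4][cH:7][cH:3]o1` and `CS[c:8]1[cH:4][cH:7][cH:3]o1`. The varied group sits directly on a reacting carbon, and in every member it ends up on the carbon bonded to C2, which carries the methyl group. As drawn, the four fall into two pairs. In the methoxy member and the methylthio member, C8 is bonded to an oxygen or a sulfur that carries a methyl group. In the bromo member and the chloro member, a halogen sits on C8 with nothing further attached.

The forecaster reasoned that the barrier would depend on how well the group on C8 pushes electrons into the ring and steadies positive charge near that carbon. The forecaster expected methoxy to give the lowest barrier as the strongest donor of the four. Methylthio should come second, as a weaker donor that should still steady the charge because sulfur is soft and polarisable. The halogens should give the highest barriers, because they would withdraw electrons and give back weakly. Bromine should withdraw less than chlorine, and the bromo member was expected to sit below the chloro member.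

For what follows, unless something else is named, an energy here is an electronic energy at ωB97M-V/def2-TZVP on geometries from B3LYP-D3(BJ)/def2-SVP in the gas phase, and a barrier is counted from the separated molecules. On the barriers themselves, the blind forecast that the barriers would rise in the order the methoxy member, the methylthio member, the bromo member and the chloro member stays open: the calculation does not settle it: in rising order of the barrier in electronic energy above the separated molecules at ωB97M-V/def2-TZVP//B3LYP-D3(BJ)/def2-SVP in the gas phase: the methoxy member, 20.6 kcal/mol, and the bromo member, 20.7 kcal/mol, and the chloro member, 20.8 kcal/mol, and the methylthio member, 21.0 kcal/mol, about the same. Across the four members the calculation leaves a range of 0.4 kcal/mol between the lowest and the highest value of the barrier in electronic energy above the separated molecules at ωB97M-V/def2-TZVP//B3LYP-D3(BJ)/def2-SVP in the gas phase in the series. Beside it stands a range of 0.5 kcal/mol between the lowest and the highest value of the barrier in electronic energy above the separated molecules at B3LYP-D3(BJ)/def2-SVP in the gas phase in the series.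

A synthetic chemist wants to know what else shifts from one group to the next. Start with the whole reaction, from the two starting molecules to the bridged product. In rising order of the reaction energy in electronic energy between the separate, relaxed molecules of the two sides at ωB97M-V/def2-TZVP//B3LYP-D3(BJ)/def2-SVP in the gas phase: the methoxy member, -15.8 kcal/mol, and the bromo member, -15.1 kcal/mol, and the chloro member, -15.1 kcal/mol, about the same; the methylthio member, -13.1 kcal/mol.

Bond lengths and charges at the transition state come next, and the charges need a definition. Bond orders are Wiberg bond orders in the IAO basis and charges are IAO charges, at B3LYP-D3(BJ)/def2-SVP. Take the bond from C3 to C9 to begin with. In rising order of the length of C3-C9 at the transition state: the methylthio member, 2.19 Å, and the methoxy member, 2.20 Å, about the same; the bromo member, 2.25 Å, and the chloro member, 2.25 Å, about the same. For the other new bond, the calculation places C8-C2 at 2.04 Å at the transition state of the methoxy member and C8-C2 at 2.03 Å at the transition state of the methylthio member. In the halogen pair there stand C8-C2 at 2.01 Å at the transition state of the bromo member and C8-C2 at 2.01 Å at the transition state of the chloro member. The transition state is central in all four members.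

Now the carbon that carries the varied group. In rising order of the charge on C8 at the transition state: the methylthio member, 0.07 e; the bromo member, 0.11 e; the chloro member, 0.16 e; the methoxy member, 0.37 e. Its partner across the forming bond is C2. In rising order of the charge on C2 at the transition state: the methoxy member, -0.13 e; the bromo member, -0.10 e, and the chloro member, -0.10 e, and the methylthio member, -0.10 e, about the same.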